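The bonds to be made and broken can be named from the labels of the reaction as drawn: `C[C:7]1=[C:1](c2ccncc2)[O:9][C:10](=[O:5])[C:8]1=[O:3]>>C[C:7]([C:1](c1ccncc1)=[O:9])=[C:8]=[O:3].[C-:10]#[O+:5]`. As drawn, from left to right, this step is a loss of carbon monoxide from a furan-2,3-dione to an alpha-oxoketene. The reactant, `C[C:7]1=[C:1](c2ccncc2)[O:9][C:10](=[O:5])[C:8]1=[O:3]`, is built on a five-membered ring of C7, C1, O9, C10 and C8. C7 and C1 share the one carbon-carbon double bond of this ring. O9 is the ring oxygen, bonded to C1 on one side and to C10 on the other. C10 carries O5 as a carbonyl oxygen, and C8 carries O3 in the same way. The two carbonyl carbons are directly bonded to each other through C10-C8, and C8 closes the ring by its bond to C7.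

Two bonds break in this step, O9-C10 and C10-C8, and they are the two ring bonds at C10. No bond forms between atoms that were apart in the reactant. With both ring bonds gone, C10 leaves with O5 as carbon monoxide, `[C-:10]#[O+:5]`, and C10-O5 rises to a triple bond as drawn. Counted by atoms, the reactant gives up one carbon and one oxygen, C10 and O5, and everything else stays in the open-chain product `C[C:7]([C:1](c1ccncc1)=[O:9])=[C:8]=[O:3]`. In that chain O9-C1 rises to a double bond, which makes C1 a ketone carbon. C7-C1 drops to a single bond. C8-C7 rises to a double bond, and C8 is then the central carbon of the ketene unit, bonded to C7 and to O3. C8-O3 is drawn double on both sides of the arrow.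

The reacting atoms bear few groups of their own. C7 carries a methyl group on both sides of the arrow. C1 carries a pyridine ring, joined through the ring carbon opposite its nitrogen. C8 and C10 carry nothing beyond their ring neighbours and their oxygens, and none of the five ring atoms bears a hydrogen. None of the bonds of the pyridine ring or of the methyl group changes. In the product, C1 stands between C7 and the pyridine ring, with O9 as its ketone oxygen.

Counted from the minimum at the reactant end of the path, the energies are electronic, at B3LYP-D3(BJ)/def2-SVP in the gas phase; how far a bond has come is measured by the share made of its change in Wiberg bond order from end to end of the path. The barrier comes to 34.8 kcal/mol, the reaction energy to +24.7 kcal/mol. The saddle point has O9-C10 at 2.13 Å (bond order 0.21) and C10-C8 at 2.13 Å (bond order 0.32). The 158 steps of its class, computed alike, have a median of 69% for how far the two breaking bonds have come at the saddle point, and eight of ten lie between 65% and 74%; here it is 72% on the mean: this step lies inside that span. These steps split at their median reaction energy, +18.8 kcal/mol: the less uphill half has its saddle points at a median of 67%, the other half at 72%: in this class the bonds have come less far at the saddle points of the less uphill steps; this step is of the more uphill half. Beside two other classes computed alike, from the most downhill on, each with its median reaction energy and the median of how far the bonds have come at its saddle points: a loss of carbon dioxide from a dioxazolone to an isocyanate (the Lossen type), 65 steps: -46.0 kcal/mol, 45%; a Wolff rearrangement, 90 steps: -23.2 kcal/mol, 40%; this step's class, 158 steps: +18.8 kcal/mol, 69%. Of every 100 steps of this step's class 78 have the bond in O9-C10's place further along at the saddle point, 0 the one in C10-C8's place, and in 22 the two are level or no call can be made; in this step O9-C10 is the further along. Within 5 points of the median of this step's class: there lie eight of ten or more of its steps, and so much a next step of the class has to allow for; less far the less uphill that next step is. B3LYP-D3(BJ)/def2-SVP puts this step's reaction energy too high: on the same geometries ωB97M-V/def2-TZVP gives +16.5 kcal/mol. At ωB97M-V/def2-TZVP the median reaction energy for this step's class would be about +12 kcal/mol in place of +18.8 kcal/mol. At ωB97M-V/def2-TZVP the median reaction energy for the Wolff rearrangement would be about -33 kcal/mol in place of -23.2 kcal/mol.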